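Let us start with what sits on each reacting atom in `[CH2:3]=[N+:4]=[N-:7].FC(F)[C:5]#[CH:1]>>FC(F)[C:5]1=[CH:1][CH2:3][N:4]=[N:7]1`. On the alkyne, C5 carries the difluoromethyl group and C1 carries a hydrogen. On the other partner, C3 is a methylene end joined to N4, which has the positive formal charge, and N7 at the far end has the negative one.

The step drawn here, read from left to right, is a 1,3-dipolar cycloaddition of a diazo compound to an alkyne.

Two bonds form, C3-C1 and N7-C5. As drawn, C3-N4 drops to a single bond and C1-C5 drops to a double bond. The product on the right holds a ring of five atoms.

Before we look at any energy, what would one anticipate from these structures alone? The forecaster reasoned that the difluoromethyl group would withdraw electrons inductively and lower the acceptor orbital of the alkyne, which should bring it closer to the donor orbital of the dipole. It judged that this group was no strong conjugating acceptor and that the activation should be moderate. The forecaster expected a barrier somewhat lower than for a plain alkyne.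

For the energy of the whole step, the forecaster reasoned that two pi bonds would be traded for two new sigma bonds and that the step should be strongly exothermic. It argued that a triple bond turning into a double bond should release extra energy. The lack of thermal corrections should push the value more negative still.

Now we fix our convention. The setting, unless another is named: electronic energy, ωB97M-V/def2-TZVP//B3LYP-D3(BJ)/def2-SVP, the gas phase, with a barrier measured from the separated molecules.

The calculation finds a 12.8 kcal/mol barrier above the separated molecules, in electronic energy at ωB97M-V/def2-TZVP//B3LYP-D3(BJ)/def2-SVP in the gas phase.

The blind forecast of 13.0 kcal/mol for the barrier in electronic energy above the separated molecules at ωB97M-V/def2-TZVP//B3LYP-D3(BJ)/def2-SVP in the gas phase lies 0.2 kcal/mol over the calculated value and counts as a hit.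

From where do we count, though? The two partners also form a complex at the reactant end of the path. Taking that as our start, we get a 15.8 kcal/mol barrier above the complex of the two partners, in electronic energy at ωB97M-V/def2-TZVP//B3LYP-D3(BJ)/def2-SVP in the gas phase.

Counted from the complex of the two partners the barrier in electronic energy at B3LYP-D3(BJ)/def2-SVP in the gas phase is 4.0 kcal/mol higher than counted from the separated molecules. One caution: in a basis of this size each partner borrows the other's basis functions once the two are close, which lowers the complex and the transition state by a few kcal/mol against the separated molecules (basis-set superposition).

Next we keep the structures and change the method. One set of structures, the saddle point and the minima on both sides as optimised at B3LYP-D3(BJ)/def2-SVP, gives a barrier in electronic energy above the separated molecules in the gas phase of 9.6 kcal/mol at B3LYP-D3(BJ)/def2-SVP, 12.4 kcal/mol at B3LYP/6-31G(d), 10.5 kcal/mol at M06-2X/6-31G(d), 14.6 kcal/mol at ωB97X-D/def2-TZVP and 12.8 kcal/mol at ωB97M-V/def2-TZVP.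

Let us go along that row one entry at a time. Beginning at the left, from B3LYP-D3(BJ)/def2-SVP to B3LYP/6-31G(d)//B3LYP-D3(BJ)/def2-SVP the barrier, counted from the separated molecules, rises by 2.8 kcal/mol; both barriers are in electronic energy in the gas phase. Next along, from B3LYP-D3(BJ)/def2-SVP to M06-2X/6-31G(d)//B3LYP-D3(BJ)/def2-SVP the barrier, counted from the separated molecules, moves by 0.9 kcal/mol: the two values count as about the same; both barriers are in electronic energy in the gas phase. One entry further, from B3LYP-D3(BJ)/def2-SVP to ωB97X-D/def2-TZVP//B3LYP-D3(BJ)/def2-SVP the barrier, counted from the separated molecules, rises by 5.0 kcal/mol; both barriers are in electronic energy in the gas phase.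

The continuum media go on the board last. At B3LYP-D3(BJ)/def2-SVP, in electronic energy, a conductor-like polarizable continuum model of acetonitrile in place of the gas phase moves the barrier, counted from the separated molecules, by 0.0 kcal/mol: the two values count as about the same. With the other model of the same solvent, at B3LYP-D3(BJ)/def2-SVP, in electronic energy, the SMD (solvation model based on density) continuum model of acetonitrile in place of the gas phase lowers the barrier, counted from the separated molecules, by 1.3 kcal/mol. Switching the solvent, at B3LYP-D3(BJ)/def2-SVP, in electronic energy, a conductor-like polarizable continuum model of toluene in place of the gas phase moves the barrier, counted from the separated molecules, by 0.1 kcal/mol: the two values count as about the same.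

Where does the step lead? The path ends with a reaction energy of -57.7 kcal/mol between the minima at the two ends of the path, in electronic energy at ωB97M-V/def2-TZVP//B3LYP-D3(BJ)/def2-SVP in the gas phase. We also note a reaction energy of -54.6 kcal/mol between the minima at the two ends of the path, in electronic energy at B3LYP-D3(BJ)/def2-SVP in the gas phase. We finish with a reaction energy of -60.7 kcal/mol between the separate, relaxed molecules of the two sides, in electronic energy at ωB97M-V/def2-TZVP//B3LYP-D3(BJ)/def2-SVP in the gas phase.

The blind forecast of -51.0 kcal/mol for the reaction energy in electronic energy between the separate, relaxed molecules of the two sides at ωB97M-V/def2-TZVP//B3LYP-D3(BJ)/def2-SVP in the gas phase lies 9.7 kcal/mol over the calculated value.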